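`CCC[C:4]1=[CH:8][CH2:6][S:9](=O)(=O)[CH2:1][CH:2]=[CH:5]1>>CCC/[C:4]([CH:8]=[CH2:6])=[CH:5]/[CH:2]=[CH2:1].O=[S:9]=O`

`N#Cc1cccc([C:4]2=[CH:8][CH2:6][S:9](=O)(=O)[CH2:1][CH:2]=[CH:5]2)c1>>N#Cc1cccc(/[C:4]([CH:8]=[CH2:6])=[CH:5]/[CH:2]=[CH2:1])c1.O=[S:9]=O`

Each of the two reactions drawn here, read from left to right, is a cheletropic loss of sulfur dioxide from a 2,7-dihydrothiepine 1,1-dioxide to a hexa-1,3,5-triene whose middle double bond is cis along the chain.

What stays the same in the propyl member and the 3-cyanophenyl member is the ring: seven atoms, six of them carbon and one sulfur, with two carbon-carbon double bonds. The sulfur carries two oxygens. On one side of it the ring runs through C6, C8 and C4, on the other through C1, C2 and C5, and the bond between C4 and C5 closes the circle. As drawn, C8 is double-bonded to C4, and C2 is double-bonded to C5.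

In both reactions C6-S9 and C1-S9 break, and the sulfur leaves with its two oxygens. No new bond forms between atoms that were apart. In the carbon skeleton, C6-C8 rises to a double bond, C4-C5 rises to a double bond and C2-C1 rises to a double bond, while C8-C4 drops to a single bond and C5-C2 drops to a single bond.

The one thing changed is the group on C4: a straight three-carbon chain in the propyl member, and in the 3-cyanophenyl member a benzene ring with a cyano group meta to the joint. C4 has no bond to sulfur; it stands two bonds from C6 and three from C1. The products are sulfur dioxide and an open six-carbon triene, running C1, C2, C5, C4, C8, C6, with the group still on C4.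

The two barriers have the same kind of zero: the reactant at its lowest located minimum; every barrier below is an electronic energy in the gas phase; no structure is optimised anew for either level: the geometries are those of B3LYP-D3(BJ)/def2-SVP; which barrier is the lower is said only for gaps over 1.0 kcal/mol.

The propyl member's barrier stands at 21.3 kcal/mol and the 3-cyanophenyl member's at 20.2 kcal/mol at B3LYP-D3(BJ)/def2-SVP; between the two lies a gap of 1.1 kcal/mol, the 3-cyanophenyl member being the lower.

At ωB97M-V/def2-TZVP one finds a barrier of 38.4 kcal/mol for the propyl member and of 37.3 kcal/mol for the 3-cyanophenyl member; the gap is 1.1 kcal/mol, and the lower barrier is the 3-cyanophenyl member's.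

Set against B3LYP-D3(BJ)/def2-SVP, ωB97M-V/def2-TZVP moves the propyl member's barrier by +17.1 kcal/mol and the 3-cyanophenyl member's by +17.1 kcal/mol; the gap, the 3-cyanophenyl member's barrier less the propyl member's, stays at -1.1 kcal/mol: unchanged to the tenth.

Over 128 counted pairs, made of 92 reactions of this class, barriers move by 17.0 kcal/mol in the median, gaps by 0.4 kcal/mol, each taken without its sign; in eight of ten pairs the gap moves by 0.6 kcal/mol at most; of the 67 pairs whose gap is called at B3LYP-D3(BJ)/def2-SVP, the order at ωB97M-V/def2-TZVP is the same in 59, the reverse in none and too close to call in 8; the class's count takes in this pair too.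

For a further pair of this class, what the gap is at B3LYP-D3(BJ)/def2-SVP serves as the estimate at ωB97M-V/def2-TZVP, and eight of ten stay within 0.6 kcal/mol of that; a barrier by itself moves by 17.0 kcal/mol in the median, at least twice as far as a gap (0.4 kcal/mol); these numbers leave aside how near either level comes to the truth.

This pair's gap moves by 0.0 kcal/mol, within the allowance of 0.6 kcal/mol; the order of the two holds, with the 3-cyanophenyl member the lower at B3LYP-D3(BJ)/def2-SVP as at ωB97M-V/def2-TZVP.

How often such an estimate holds was counted on some computed cases of the class; for further cases it may hold less often.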